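The reactant `[CH2:6]=[C:3](N)[NH:8][NH:1][CH3:5]` carries a methyl group, C5, on the outer hydrazine nitrogen N1. N1 is bonded to N8, N8 to C3, and C3 bears an amino group and a double bond to the methylene carbon C6. In the product `[CH3:5][CH2:6]/[C:3](N)=[NH+:8]\[NH-:1]` the methyl carbon sits on C6 as part of an ethyl group, N8 is drawn with a positive formal charge and a double bond to C3, and N1 is drawn with a negative formal charge. Between the two drawings C5-C6 forms and C5-N1 breaks. C3-C6 drops to a single bond, and N8-C3 rises to a double bond. The atoms C5, N1, N8, C3 and C6 make up a ring of five at the saddle point, with the methyl carbon placed between its old and its new partner.

The forecaster reasoned that a methyl shift of this kind should be costly, since the bond from carbon to nitrogen would have to be given up to a great extent before the new bond between the carbons could repay much. It reasoned that a bare methyl group would have nothing to support the positive character it might take on between the two centres. The forecaster thought that the amino group on C3 and the lone pair on N8 should help, but that the barrier would stay high all the same. The forecaster expected a product with separated charges to shape the saddle point, so that the breaking bond should be stretched and the forming contact should be somewhat longer. It expected bond breaking to be further along than bond making.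

The RGD1 data set reports no path followed from this saddle point at a DFT level; it assigned the saddle point to this reaction with a trained classifier. The saddle point and the energies are the set's: electronic energies at B3LYP-D3/TZVP in the gas phase, each side as the set optimised it. Ours, at B3LYP-D3(BJ)/def2-SVP on the set's geometries, are the bond orders (Wiberg, IAO basis) and the IAO charges.

The geometry of the five-membered arrangement shows lengths of 2.32 Å for C5-C6 and 2.32 Å for C5-N1 at the transition state. On the forming contact: the forecast of 2.20 Å for C5-C6 was 0.12 Å too short, which counts as a hit. On the breaking bond: the forecast of 2.02 Å for C5-N1 was 0.30 Å too short. The bond orders tell how much bonding the methyl carbon keeps on each side: the calculation gives a bond order of 0.45 for C5-C6 and a bond order of 0.47 for C5-N1. On how far each has come: C5-C6 has made 44% of its change in bond order, and C5-N1 has made 54% of its change in bond order. On the comparison of the two: the blind forecast that C5-N1 would be further along than C5-C6 at the transition state has the numbers leaning in its favour: they put C5-N1 ahead, though not by enough on every measure for a firm call. In the chain between them the calculation gives a bond order of 1.43 for C3-C6 at the transition state and a bond order of 1.23 for N8-C3. On the place of the saddle point between the two sides: the two forming and breaking bonds have made 49% of their change in bond order on average, and this is a central transition state.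

How high is the step? The calculation gives a barrier above the reactant that comes to 67.4 kcal/mol. On this height: the blind forecast of 54.0 kcal/mol for the barrier was 13.4 kcal/mol too low. The comparison of the two sides comes out as a reaction energy of 13.0 kcal/mol. For the back reaction the calculation gives a reverse barrier of 54.4 kcal/mol above the product.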